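Made in `C[N:8](C)[CH2:9][C@:1](C)(N)[C:2](=O)O>>C[C:1](N)=[CH2:9].C[N:8](C)[C:2](=O)O` is N8-C2; broken are C1-C2 and C9-N8. A carbon-nitrogen bond forms, a carbon-carbon bond breaks, a carbon-nitrogen bond breaks and a carbon-carbon single bond becomes a double bond: this step and the other members of its class, steps that start from one molecule, taken from two public data sets and computed anew, share this pattern of bonds. The sorting looks at the changing bonds and at which of them share an atom, at nothing beyond in the molecule; the members hold up to 10 non-hydrogen atoms.

What does the starting molecule hold? `C[N:8](C)[CH2:9][C@:1](C)(N)[C:2](=O)O` is an amino acid, and all the reacting atoms lie inside this one molecule. C1 is a stereocentre with four different groups: a methyl group, a primary amino group, the carboxylic acid carbon C2 and the methylene carbon C9. C2 carries a carbonyl oxygen and a hydroxyl group. C9 bears two hydrogens and links C1 to N8. N8 is a tertiary amine nitrogen, with two methyl groups beside C9. The reacting atoms make up a chain, linked as N8, C9, C1, C2.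

Which atoms have to meet? N8 and C2 stand at the two ends of that chain, and the new bond N8-C2 joins them. At the saddle point the reacting atoms form a ring of four atoms: N8, C2, C1 and C9.

What comes out of it? The one molecule gives two. In the enamine `[CH2:9]=[C:1](C)N`, C1-C9 rises to a double bond; C1 now bears the methyl group, the amino group and C9, and it is a stereocentre no longer, while C9 is a terminal methylene carbon. In `C[N:8](C)[C:2](=O)O`, dimethylcarbamic acid, the new bond N8-C2 makes the nitrogen's third bond, and C2 stands between N8 and its two oxygens.

Electronic energies in the gas phase, barriers from the minimum at the reactant end of the path; both levels on geometries from B3LYP-D3(BJ)/def2-SVP.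

At B3LYP-D3(BJ)/def2-SVP this step's barrier is 62.9 kcal/mol, at ωB97M-V/def2-TZVP 67.2 kcal/mol: a move by +4.3 kcal/mol. That move has a median of +3.8 kcal/mol in its class (419 steps computed alike) and runs from +0.7 kcal/mol to +7.7 kcal/mol in eight of ten: this step lies inside that span. The class moves by +3.8 kcal/mol in the median, by less than its allowance; on a single step the median may help or not; for a next step of this class computed alike, add the class's median to its barrier at B3LYP-D3(BJ)/def2-SVP and allow 3.9 kcal/mol either way for the barrier at ωB97M-V/def2-TZVP: in the class itself that held for eight of ten or more of the steps. With nothing added this step's barriers at B3LYP-D3(BJ)/def2-SVP and at ωB97M-V/def2-TZVP lie 4.3 kcal/mol apart; the sum with the median, 66.7 kcal/mol, is 0.5 kcal/mol off, within the allowance. This step belongs to the 419 steps counted.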